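Which groups sit next to the reacting atoms in `C=C/[CH:8]=[N+:7](/C)[O-:6].CC[C:3](C)=[CH2:1]>>C=C[C@@H:8]1[N:7](C)[O:6][C@@:3](C)(CC)[CH2:1]1`? C8 carries a vinyl group and one hydrogen. N7 carries a methyl group and the formal positive charge, and O6 on N7 carries the formal negative charge. On the other partner, C1 is a methylene end, while C3 carries a methyl and an ethyl group. As drawn, from left to right, this step is a 1,3-dipolar cycloaddition of a nitrone to an alkene. Two bonds form, C8-C1 and O6-C3, and a ring of five atoms closes. C8-N7 and C1-C3 each drop to a single bond.

What should the climb cost? The forecaster reasoned that conjugation with the vinyl group would ease the barrier slightly. The alkene was expected to be unactivated, and building a quaternary carbon next to oxygen should push the barrier upward. And what should the step release? The forecaster reasoned that trading two pi systems for two sigma bonds would pay off strongly. Losing the nitrone's conjugation and forming the quaternary centre should reduce that gain.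

Before any number, what exactly is being counted? Energies are given in electronic energy at ωB97M-V/def2-TZVP//B3LYP-D3(BJ)/def2-SVP in the gas phase and a barrier is counted from the separated molecules, unless something else is named. On that footing the calculation gives a 15.9 kcal/mol barrier at ωB97M-V/def2-TZVP//B3LYP-D3(BJ)/def2-SVP in the gas phase, in electronic energy, above the separated molecules. The blind forecast of 18.0 kcal/mol for the barrier in electronic energy above the separated molecules at ωB97M-V/def2-TZVP//B3LYP-D3(BJ)/def2-SVP in the gas phase came out 2.1 kcal/mol too high.

Is a bare electronic energy the quantity to quote? What do the vibrations contribute? The first answer is a 17.0 kcal/mol barrier at ωB97M-V/def2-TZVP//B3LYP-D3(BJ)/def2-SVP in the gas phase, in electronic energy with zero-point energy, above the separated molecules. The next kind of energy brings a 16.5 kcal/mol barrier at ωB97M-V/def2-TZVP//B3LYP-D3(BJ)/def2-SVP in the gas phase, in enthalpy, above the separated molecules. The free-energy count then reports a 30.2 kcal/mol barrier at ωB97M-V/def2-TZVP//B3LYP-D3(BJ)/def2-SVP in the gas phase, in free energy (harmonic, 1 atm), above the separated molecules.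

That count treats every soft vibration as harmonic, so a sceptic asks what an alternative does. The treatment of low modes after Grimme gives each vibration an entropy between that of a harmonic oscillator and that of a free rotor, closer to the rotor the softer the vibration, while zero-point energy and enthalpy stay harmonic. That treatment brings a 30.6 kcal/mol barrier at ωB97M-V/def2-TZVP//B3LYP-D3(BJ)/def2-SVP in the gas phase, in free energy (low modes after Grimme, 1 atm), above the separated molecules. Does the standard state matter as well? Moving it gives a 28.3 kcal/mol barrier at ωB97M-V/def2-TZVP//B3LYP-D3(BJ)/def2-SVP in the gas phase, in free energy (harmonic, 1 M), above the separated molecules. With both choices made, the calculation arrives at a 28.7 kcal/mol barrier at ωB97M-V/def2-TZVP//B3LYP-D3(BJ)/def2-SVP in the gas phase, in free energy (low modes after Grimme, 1 M), above the separated molecules.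

From where should the count start? The two partners also form a complex, and from that minimum the calculation reports a 21.7 kcal/mol barrier at ωB97M-V/def2-TZVP//B3LYP-D3(BJ)/def2-SVP in the gas phase, in electronic energy, above the complex of the two partners. The same zero, with both choices made, gives a 23.6 kcal/mol barrier at ωB97M-V/def2-TZVP//B3LYP-D3(BJ)/def2-SVP in the gas phase, in free energy (low modes after Grimme, 1 M), above the complex of the two partners. How far apart do the two zeros lie? Counted from the complex of the two partners the barrier in electronic energy at B3LYP-D3(BJ)/def2-SVP in the gas phase is 7.8 kcal/mol higher than counted from the separated molecules. The depth of the complex is no sharp number here: in a double-zeta basis close partners borrow each other's basis functions, and that lowers both the complex and the transition state by a few kcal/mol against the separated molecules.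

Where does the step lead? The path shows a -23.0 kcal/mol reaction energy at ωB97M-V/def2-TZVP//B3LYP-D3(BJ)/def2-SVP in the gas phase, in electronic energy, between the minima at the two ends of the path. The geometry method shows a -14.2 kcal/mol reaction energy at B3LYP-D3(BJ)/def2-SVP in the gas phase, in electronic energy, between the minima at the two ends of the path. The two sides show a -33.3 kcal/mol reaction energy at ωB97M-V/def2-TZVP//B3LYP-D3(BJ)/def2-SVP in the gas phase, in electronic energy, between the separate, relaxed molecules of the two sides. The blind forecast of -26.0 kcal/mol for the reaction energy in electronic energy between the separate, relaxed molecules of the two sides at ωB97M-V/def2-TZVP//B3LYP-D3(BJ)/def2-SVP in the gas phase came out 7.3 kcal/mol too high.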